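Start with the reaction as drawn: `C[C@H:7]1[CH:6]=[C:2](C2OCCO2)[O:3]1>>C/[CH:7]=[CH:6]/[C:2](C1OCCO1)=[O:3]`. On the left stands a four-membered ring made of one oxygen and three carbons. C7 carries a methyl group and one hydrogen, and it is the stereocentre of the ring. C6 carries one hydrogen and is joined to C2 by the double bond of the ring. C2 carries a five-membered ring with two oxygens, attached through the carbon that lies between those two oxygens, and C2 is also joined to O3. O3 is bonded to C7 as well, and that completes the ring. On the right the same groups sit on an open chain: the methyl group on C7 and the five-membered ring on C2, with C2 now a ketone carbon and C6-C7 drawn as a trans double bond.

The step drawn here, read from left to right, is a four-electron ring opening of a 2H-oxete.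

Setting the two sides against each other gives the list of changes. O3-C7 breaks. O3-C2 rises to a double bond. C6-C7 rises to a double bond. C2-C6 drops to a single bond. So the ring is gone, and the chain holds two double bonds where the ring held one.

Two conventions come in here. Bond orders are Wiberg bond orders in the IAO basis. Energies are given in electronic energy at B3LYP-D3(BJ)/def2-SVP in the gas phase, unless something else is named, and a barrier is counted from the minimum at the reactant end of the path.

How high is the climb from the ring to the open chain? The calculation gives a 22.6 kcal/mol barrier in electronic energy above the minimum at the reactant end of the path at B3LYP-D3(BJ)/def2-SVP in the gas phase. Beside it stands a 25.5 kcal/mol barrier in electronic energy above the minimum at the reactant end of the path at ωB97M-V/def2-TZVP//B3LYP-D3(BJ)/def2-SVP in the gas phase.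

Where along the path does the saddle point stand? The transition state lies at 51% of the stretch of the path in which the bonds change, and judged by how far the bond changes have come, the transition state is central. The bond to look at in this region is O3-C7, the one that breaks. At 49% of the stretch of the path in which the bonds change the electronic energy at B3LYP-D3(BJ)/def2-SVP in the gas phase is 22.6 kcal/mol above the minimum at the reactant end of the path, with O3-C7 at 1.96 Å (bond order 0.54).

How many stages does the path pass through while these bonds change? Along the path the bonds change in one stage.

At which point of the stretch has the breaking bond gone through the middle of its change? O3-C7 is half changed at 54% of the stretch of the path in which the bonds change.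

The atoms to watch toward the far end of the stretch are again O3 and C7. At 99% of the stretch of the path in which the bonds change the electronic energy at B3LYP-D3(BJ)/def2-SVP in the gas phase is 9.1 kcal/mol above the minimum at the reactant end of the path, with O3-C7 at 2.29 Å (bond order 0.12). At 99% of that stretch the path is not yet at its end: the energy there lies 36.5 kcal/mol above the minimum at the product end of the path. The step has a -27.4 kcal/mol reaction energy in electronic energy between the minima at the two ends of the path at B3LYP-D3(BJ)/def2-SVP in the gas phase.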